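A: The bonds to make and break in `CO[C:8](=O)[C@:9]1(C)[CH:6]=[CH:2][CH:1]=[C:3]1C(F)(F)F>>CO[C:8](=O)[C@:3]1(C(F)(F)F)[C:9](C)=[CH:6][CH:2]=[CH:1]1` are these: C8-C3 forms, C8-C9 breaks.

B: What is C8?

A: C8 is the carbonyl carbon of the methyl ester group. In the reactant it hangs on C9, the ring carbon that also bears the methyl group.

B: And C3?

A: C3 is the ring neighbour of C9, and it carries the trifluoromethyl group. As drawn in the reactant, it is joined to C1 by a double bond.

B: So the ester group walks one position round the ring, from C9 to C3?

A: Yes. C9 and C3 are neighbours, joined by a ring bond that is drawn single on both sides. The methyl group stays on C9 and the trifluoromethyl group stays on C3.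

B: Both sides carry a five-membered carbon ring with two double bonds. What has to happen to those double bonds?

A: In the reactant they are C2-C6 and C3-C1. C3-C1 drops to a single bond, and C3 ends up with four single bonds: to the trifluoromethyl group, the ester group, C1 and C9. C2-C6 drops to a single bond as well. C1-C2 rises to a double bond. C9-C6 rises to a double bond.

B: What does the product look like, then?

A: It is an isomer of the reactant and again a cyclopentadiene. C9 is now a doubly bonded ring carbon with the methyl group, and C3 is the quaternary ring carbon with the ester and trifluoromethyl groups. C6, C2 and C1 each keep their hydrogen on both sides.

B: How high is the barrier to that shift?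

A: Each number in a solvent rests on single points at the gas-phase geometries, in electronic energy at B3LYP-D3(BJ)/def2-SVP, and is set against the gas phase; the barrier is counted from the minimum at the reactant end of the path; up to 0.5 kcal/mol counts as about the same.

B: In the calculation the ester shift has a barrier of 31.5 kcal/mol in the gas phase.

A: With the conductor-like model, acetonitrile raises the barrier by 0.3 kcal/mol; toluene raises it by 0.1 kcal/mol: both count as about the same as in the gas phase.

B: With SMD, acetonitrile raises the barrier by 0.1 kcal/mol; toluene raises it by 0.1 kcal/mol: both count as about the same as in the gas phase.

A: The conductor-like model and SMD lie within 0.5 kcal/mol of each other in the barrier, for each solvent.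

B: Charges are IAO charges.

A: The labelled atoms are the ester carbon C8 and the ring carbons C9, C6, C2, C1 and C3; at them C8-C3 forms, C8-C9 breaks, C9-C6 and C1-C2 rise to double bonds, and C3-C1 and C2-C6 drop to single bonds. At the transition state the labelled atoms bear about as much charge, signs aside, as at the reactant end of the path. Of every 100 steps computed alike whose labelled atoms bear about as much charge, signs aside, at the transition state, acetonitrile in the conductor-like model lowers the barrier in 46, leaves it about the same in 36 and raises it in 18: this step is one of the 36 with about the same barrier; in SMD acetonitrile leaves this step's barrier about the same.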